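In `[BH3-:4][NH3+:6].c1cc([C:7](C2CC2)=[O:5])co1>>[BH2:4][NH2:6].c1cc([C@@H:7](C2CC2)[OH:5])co1` the carbonyl carbon C7 bears a cyclopropyl ring and a furan ring, and the boron B4 and the nitrogen N6 of the other molecule are joined to each other. The step drawn here, read from left to right, is a transfer of two hydrogens from an amine borane to a carbonyl group. In `[BH3-:4][NH3+:6]` B4 carries a formal negative charge and N6 a formal positive charge; each has three hydrogens, with H4 among those on B4 and H6 among those on N6. In the ketone `[O:5]=[C:7](c1ccoc1)C1CC1`, C7 is double-bonded to O5. The furan ring is attached to C7 through a ring carbon with no bond to the ring oxygen, and the cyclopropyl ring is attached through one of its three carbons. B4-H4 breaks and H4-C7 forms. H6-N6 breaks and H6-O5 forms. C7-O5 drops to a single bond. In the alcohol `[OH:5][C@@H:7](c1ccoc1)C1CC1`, C7 is a stereocentre drawn with one configuration, and O5 is a hydroxyl oxygen. In `[BH2:4][NH2:6]`, B4 and N6 carry no formal charge and have two hydrogens each. Geometries from B3LYP-D3(BJ)/def2-SVP; on them electronic energies in the gas phase, barriers from the separated molecules. From B3LYP-D3(BJ)/def2-SVP to B3LYP-D3(BJ)/def2-TZVP this step's barrier goes from 4.8 kcal/mol to 8.8 kcal/mol: by +4.0 kcal/mol. Its class, 53 steps computed alike, has a median of +3.6 kcal/mol for that change, with eight of ten from +3.1 kcal/mol to +4.4 kcal/mol: this step lies inside that span. For a next step of this class computed alike, add the class's median to its barrier at B3LYP-D3(BJ)/def2-SVP and allow 0.8 kcal/mol either way for the barrier at B3LYP-D3(BJ)/def2-TZVP: the sum lay that near in eight of ten or more of the steps counted. With nothing added this step's barriers at B3LYP-D3(BJ)/def2-SVP and at B3LYP-D3(BJ)/def2-TZVP lie 4.0 kcal/mol apart; with the median added the sum reads 8.4 kcal/mol and misses by 0.4 kcal/mol: within the allowance. This step is itself among the 53 steps counted.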